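In the step `CCO[C@]1(C)C[C@H:9]2[CH:6]=[N:2][C@:1]1(C)[N:3]=[N:4]2>>CCO[C@]1(C)C[CH:9]=[CH:6][N:2]=[C:1]1C.[N:4]#[N:3]`, C1 bears a methyl group and C9 a hydrogen, and these two carbons are the bridgeheads of the reactant. The step drawn here, read from left to right, is a retro-Diels-Alder loss of dinitrogen from the bicyclic adduct of an azine and an alkene. Three bridges of two atoms each join C1 to C9. One is the pair N3 and N4, joined by a double bond, with N3 on C1 and N4 on C9. The second is the pair N2 and C6, also joined by a double bond, with N2 on C1 and C6, which bears one hydrogen, on C9. The third is saturated: a methylene group stands on C9, and on C1 stands a quaternary carbon that bears an ethoxy group and a methyl group. C1-N3 breaks and N4-C9 breaks, and N3 and N4 leave as dinitrogen, with a triple bond between them. C6-N2 drops to a single bond, while C1-N2 and C9-C6 each rise to a double bond. The six-membered ring of the organic product has one nitrogen, N2, and two double bonds; C1 now bears no nitrogen other than N2, and C9 bears no nitrogen at all. Gas phase, electronic energies, barriers from the reactant at its lowest located minimum; the geometries come from B3LYP-D3(BJ)/def2-SVP. The barrier of this step: 6.2 kcal/mol at B3LYP-D3(BJ)/def2-SVP; 9.5 kcal/mol at ωB97M-V/def2-TZVP; the move, +3.3 kcal/mol. That move has a median of +3.3 kcal/mol in its class (376 steps computed alike) and runs from +2.8 kcal/mol to +3.8 kcal/mol in eight of ten: this step lies inside that span. What carries over to a next step computed alike is the barrier at B3LYP-D3(BJ)/def2-SVP plus the class's median, with an allowance of 0.5 kcal/mol, as an estimate of the barrier at ωB97M-V/def2-TZVP: it held in eight of ten or more of these steps. Left as it stands, this step's 6.2 kcal/mol at B3LYP-D3(BJ)/def2-SVP lies 3.3 kcal/mol from its barrier at ωB97M-V/def2-TZVP; the class's median added gives a sum of 9.5 kcal/mol, 0.0 kcal/mol away: within the allowance. This step is one of the 376 steps counted.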